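The question is how high the barrier of `N[CH2:6][NH2:3].C[O:4][CH2:5]C>>[H]/[N:3]=[CH:6]\N.C[CH3:5].C[OH:4]` stands and what its transition state looks like.

The forecaster thought of a cyclic double transfer of hydrogen as soon as it saw the structures. Partner A is `N[CH2:6][NH2:3]`, which bears H6, N3, C6 and H3, and partner B is `C[CH2:5][O:4]C`, which bears O4 and C5. On the right of the arrow stand three products: `[H]/[N:3]=[CH:6]\N`, `C[CH3:5]` and `C[OH:4]`. In partner A, C6 carries N3 and a second amino group. In partner B, O4 bears a methyl group and C5 is a methylene carbon that also bears one. As drawn, H6 passes from C6 to C5 and H3 passes from N3 to O4. Two bonds form, C5-H6 and O4-H3, and three break, C6-H6, N3-H3 and C5-O4, while C6-N3 rises to a double bond. The reacting atoms form a ring of six atoms, running C6, H6, C5, O4, H3, N3.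

The forecaster reasoned that H6 would leave C6 as a hydride-like hydrogen and that H3 would leave N3 as a proton. It reasoned that C5 would have to accept H6 while losing its bond to O4. The forecaster judged that this saturated carbon would pass through a five-coordinate arrangement. The forecaster concluded that this demand would put the barrier above those of ordinary pericyclic hydrogen shifts. The forecaster assumed that the ring would couple the two transfers and keep them synchronous. It judged bond making and bond breaking to be balanced in energy. Because of that balance the transition state should stand near the midpoint of the path. H3 was thought to sit midway between N3 and O4, with the two distances nearly equal.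

Now the height of the barrier. The level is M06-2X/def2-TZVP//B3LYP-D3(BJ)/def2-SVP in the gas phase and the energies are given in electronic energy, unless something else is named; a barrier is counted from the separated molecules. The climb comes out as a barrier of 90.1 kcal/mol in electronic energy above the separated molecules at M06-2X/def2-TZVP//B3LYP-D3(BJ)/def2-SVP in the gas phase. The blind forecast of 52.0 kcal/mol for the barrier in electronic energy above the separated molecules at M06-2X/def2-TZVP//B3LYP-D3(BJ)/def2-SVP in the gas phase came out 38.1 kcal/mol too low. The step as a whole comes with a reaction energy of 4.1 kcal/mol in electronic energy between the separate, relaxed molecules of the two sides at M06-2X/def2-TZVP//B3LYP-D3(BJ)/def2-SVP in the gas phase.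

Next comes the geometry of the saddle point, which has a single imaginary frequency of 768i cm-1, and the path has a single stage. The product side of the transfer of H3 has O4-H3 measuring 0.99 Å at the product end of the path, and the saddle point shows O4-H3 measuring 1.87 Å at the transition state. The forecast of 1.24 Å for O4-H3 came out 0.63 Å too short. On the nitrogen side the path starts from N3-H3 measuring 1.02 Å at the reactant end of the path and reaches N3-H3 measuring 1.03 Å at the transition state. The forecast of 1.26 Å for N3-H3 came out 0.23 Å too long. Around H6 the calculation shows C6-H6 measuring 1.10 Å at the reactant end of the path and then C6-H6 measuring 1.23 Å at the transition state. The carbon C5 shows C5-H6 measuring 1.46 Å, and the product side shows C5-H6 measuring 1.10 Å at the product end of the path. Its bond to O4 runs from C5-O4 measuring 1.42 Å at the reactant end of the path to C5-O4 measuring 2.18 Å at the transition state.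

The imaginary mode can be divided among these bonds. Of the stretching of the several forming and breaking bonds in the imaginary mode, C5-H6 makes up 56%, and of the stretching of the several forming and breaking bonds in the imaginary mode, C6-H6 makes up 36%.

The electrons are the next matter. The charges are IAO charges and the bond orders are of Wiberg's kind, in the IAO basis, at B3LYP-D3(BJ)/def2-SVP. Between the partners, the frontier levels include the HOMO of partner A at -6.3 eV at B3LYP-D3(BJ)/def2-SVP and the LUMO of partner B at 1.5 eV at B3LYP-D3(BJ)/def2-SVP. The gap from the HOMO of partner B to the LUMO of partner A at B3LYP-D3(BJ)/def2-SVP, 8.3 eV, is larger than the gap from the HOMO of partner A to the LUMO of partner B at B3LYP-D3(BJ)/def2-SVP, 7.9 eV. Charge passes between the two molecules: partner A has given up 0.32 e of charge at the transition state, and partner B has taken up 0.32 e of charge at the transition state. On the atoms, O4 carries -0.38 e on O4 at the reactant end of the path and then -0.61 e on O4 at the transition state. The carbon C5 carries -0.04 e on C5 at the reactant end of the path and then -0.13 e on C5 at the transition state.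

As for the sequence, along the path C5-O4 changes before O4-H3, and along the path N3-H3 and O4-H3 change together. The bonds at H3 carry N3-H3 with a bond order of 0.82 at the transition state and O4-H3 with a bond order of 0.08. Those at H6 carry C6-H6 with a bond order of 0.59 and C5-H6 with a bond order of 0.34. The remaining pair has C5-O4 with a bond order of 0.35 and C6-N3 with a bond order of 1.11. In terms of progress, C5-O4 stands at 64% of its change in bond order, and C6-H6 stands at 37% of its change in bond order. Likewise C5-H6 stands at 36% of its change in bond order, and N3-H3 stands at 7% of its change in bond order. For the oxygen end of the transfer of H3, O4-H3 stands at 5% of its change in bond order. The forecast that the two transfers would be synchronous does not hold: the transfer of H6 runs ahead of that of H3. Over the whole ring, the several forming and breaking bonds have made 30% of their change in bond order on average. The blind forecast that the transition state would be central does not hold: the transition state is early.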